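`FC(F)C[C:3](CC(F)F)=[O+:9][O-:2].[OH2:8]`

Bonds to make are C3-O8 and O2-H8, and the bond to break is O8-H8, as drawn in `FC(F)C[C:3](CC(F)F)=[O+:9][O-:2].[OH2:8]>>FC(F)C[C:3](CC(F)F)([O:9][OH:2])[OH:8]`.

The step drawn here, read from left to right, is an addition of the O-H bond of a single water or alcohol molecule across a carbonyl oxide, computed in the gas phase.

The left side has two molecules. The first is the carbonyl oxide `[O-:2][O+:9]=[C:3](CC(F)F)CC(F)F`: C3 has a double bond to O9, O9 carries a formal positive charge, and the terminal oxygen O2 carries a formal negative charge. The second is water, `[OH2:8]`, with O8 as its oxygen and H8 as one of its two hydrogens. The right side has one neutral molecule, `OOC(O)(CC(F)F)CC(F)F`.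

C3-O8 is the new bond at the central carbon, and it makes O8 a hydroxyl group on C3. O2-H8 is the new bond at the terminal oxygen, and the chain of O9 and O2 on C3 is now a hydroperoxy group with H8 at its end. O8-H8 is lost. C3-O9 drops to a single bond, and both formal charges are gone from the drawing. O2 has no bond to C3 on either side.

The reacting carbon also bears two identical difluoroethyl groups. Each is joined to C3 through its methylene carbon, and both of its fluorines sit on the carbon at the end of the chain.

Everything here is at B3LYP-D3(BJ)/def2-SVP in the gas phase, the geometries and harmonic frequencies too; both reaction energies are taken between the separate, relaxed molecules of the two sides, the reactant side's energy being taken off the product side's; throughout this class two molecules become one. For this step the calculation gives a reaction energy of -50.0 kcal/mol in electronic energy and of -45.4 kcal/mol with zero-point energy: its correction is +4.6 kcal/mol. Zero-point energy is what vibrations hold even at absolute zero; one molecule made from two has more vibrations than the two had together. Across all classes, over 22,029 computed steps in which two molecules become one (none larger than 28 non-hydrogen atoms), the middle one of the corrections is +4.5 kcal/mol; four in five stay between +3.4 kcal/mol and +5.6 kcal/mol; for a step whose class is not counted, that gives: electronic reaction energy plus 4.5 kcal/mol, margin 1.1 kcal/mol. That margin comes from the classes counted, most of them cycloadditions, and holds less often outside them. The 95 steps counted for this class have their median correction at +3.7 kcal/mol, and four in five of the corrections lie between +2.9 kcal/mol and +4.9 kcal/mol; this step's own correction lies inside that range. To estimate the reaction energy with zero-point energy of a further step of this class, add 3.7 kcal/mol to its electronic reaction energy and allow 1.2 kcal/mol (how far that range reaches from its median); such a margin covers the correction alone and says nothing of how accurate either reaction energy is. On this step, by the count of molecules alone, -50.0 kcal/mol plus 4.5 kcal/mol gives -45.5 kcal/mol, 0.1 kcal/mol from the computed -45.4 kcal/mol: inside the count's margin of 1.1 kcal/mol. With the class's median instead, -50.0 kcal/mol plus 3.7 kcal/mol makes -46.3 kcal/mol, 0.9 kcal/mol away from the computed -45.4 kcal/mol, inside the class's margin of 1.2 kcal/mol; of the two the rule by the count of molecules lands nearer.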